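Look at the drawing and start with the groups that sit on the reacting atoms: `C[CH:2]([C-:7]=[NH2+:9])[C:6](=O)O>>C/[CH:2]=[C:7](/[C:6](=O)O)[NH2:9]`. A class here gathers steps in which the same bonds change; in this step a carbon-carbon bond forms, a carbon-carbon bond breaks, a carbon-carbon single bond becomes a double bond and a carbon-nitrogen double bond becomes a single bond; its fellow members are steps that start from one molecule, from a public data set, recomputed here. In the steps of one class the same bonds change and the same ones share an atom; the members have at most 9 non-hydrogen atoms.

What does the reactant hold? It is a single neutral molecule with C2 at its centre. C2 carries a methyl group, one hydrogen, the carboxylic acid carbon C6 and the carbon C7. And C7? It has two neighbours, C2 and N9, bears no hydrogen and carries a formal negative charge. You read a double bond between C7 and N9, and N9 carries two hydrogens and a formal positive charge. The two formal charges stand on neighbouring atoms.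

Which bonds change? C6-C2 breaks and C6-C7 forms. C7-N9 drops to a single bond, and C7-C2 rises to a double bond. At the saddle point C2, C6 and C7 form a three-membered ring, and N9 lies outside it. What does each reacting atom bear in the product? C2 holds the methyl group and one hydrogen, while C7 holds the carboxylic acid group and N9, which is now a neutral amino group. Neither C7 nor N9 carries a formal charge any more.

B3LYP-D3(BJ)/def2-SVP for energies, geometries and harmonic frequencies alike, an ideal gas at 298.15 K and 1 atm; in this class one molecule passes through the saddle point, and barriers count from the minimum at the reactant end of the path. The Gibbs free energy of activation is the electronic barrier plus the changes in zero-point energy and thermal enthalpy, plus the entropy term, which is minus the temperature times the change in entropy. -0.6 kcal/mol: that is the correction of this step, whose barrier is 21.2 kcal/mol in electronic energy and 20.6 kcal/mol in free energy. Four in five of 114 counted steps of the class show a correction from -2.2 kcal/mol to -0.5 kcal/mol, median -1.3 kcal/mol; this step's correction lies inside that range. Taking 1.3 kcal/mol off the electronic barrier of each of these steps gave the one in free energy to within 0.9 kcal/mol in at least four cases in five: the margin to keep. Applied here the rule yields 19.9 kcal/mol, the calculation 20.6 kcal/mol; that leaves 0.7 kcal/mol, which is inside the margin.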